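In `CC(=O)[C:5]#[N+:7][O-:9].c1cncc([C:4]#[CH:3])c1>>CC(=O)[c:5]1[n:7][o:9][c:4](-c2cccnc2)[cH:3]1`, two bonds have to be made, C5-C3 and O9-C4. The step drawn here, read from left to right, is a 1,3-dipolar cycloaddition of a nitrile oxide to an alkyne. None of the bonds between labelled atoms has to break as drawn.

The left side holds two molecules. One is `CC(=O)[C:5]#[N+:7][O-:9]`, in which C5 is triply bonded to N7 and N7 is singly bonded to O9, with a formal positive charge on N7 and a formal negative charge on O9. An acetyl group stands on C5. The other is `[CH:3]#[C:4]c1cccnc1`, a terminal alkyne with its triple bond between C3 and C4. C3 bears a hydrogen, and C4 bears a pyridine ring, bonded through the ring carbon meta to the ring nitrogen.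

The right side holds one neutral molecule, `CC(=O)[c:5]1[cH:3][c:4](-c2cccnc2)[o:9][n:7]1`, with a five-membered ring of C5, N7, O9, C4 and C3. N7 and O9 carry no formal charge here. C5-N7 and C3-C4, each triple on the left, each stand as a double bond in a Kekulé drawing of this ring. In the ring, O9 lies between N7 and C4, and C3, with its hydrogen, lies between the acetyl-bearing C5 and the pyridine-bearing C4.

All energies are electronic energies in the gas phase; the geometries come from B3LYP-D3(BJ)/def2-SVP and stay the same at both levels; a reaction energy is the difference between the separate, relaxed molecules of the two sides. From B3LYP-D3(BJ)/def2-SVP to ωB97M-V/def2-TZVP this step's reaction energy goes from -85.4 kcal/mol to -89.2 kcal/mol, a shift of -3.8 kcal/mol. In this class, with 231 steps counted, the median shift is -3.5 kcal/mol, with eight of ten between -4.5 kcal/mol and -2.6 kcal/mol; this step, one of those counted, lies inside that span. For a further step in this class, the reaction energy at ωB97M-V/def2-TZVP is estimated as the one at B3LYP-D3(BJ)/def2-SVP less 3.5 kcal/mol, give or take 1.0 kcal/mol, that span's farthest reach from its median; the margin is on the shift between the two levels alone, not on how accurate either level is. Worked on this step, -85.4 kcal/mol less 3.5 kcal/mol makes -88.9 kcal/mol, against -89.2 kcal/mol at ωB97M-V/def2-TZVP; the difference, 0.3 kcal/mol, is inside the margin.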